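What does it cost to join these two molecules into one ring, and what does the highest point on the way look like?

Start from the drawing: `C[C:7](C)=[N+:2]=[N-:5].CCO[CH:9]=[C:4](C)C>>CCO[C@@H:9]1[N:5]=[N:2][C:7](C)(C)[C:4]1(C)C`. As drawn, from left to right, this step is a 1,3-dipolar cycloaddition of a diazo compound to an alkene. Of the two molecules, partner A is `C[C:7](C)=[N+:2]=[N-:5]`, which bears N2, N5 and C7, and partner B is `CCO[CH:9]=[C:4](C)C`, which bears C4 and C9.

Now read the atoms. In partner A, C7 carries two methyl groups and a double bond to N2, which holds the formal positive charge, and N5 at the end of the chain holds the formal negative charge. In partner B, C9 carries the ethoxy group and a hydrogen, C4 carries two methyl groups, and a double bond joins the two carbons.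

Which bonds have to form? Two bonds form, C7-C4 and N5-C9. In the same step C7-N2 drops to a single bond and C4-C9 drops to a single bond. Look at the carbons involved: C7 and C4 each carry two methyl groups, so the new C7-C4 bond joins two carbons with no hydrogen on them, while the new N5-C9 bond ends on the carbon with the ethoxy group. The product is a five-membered ring.

That leaves questions. Does one new bond run ahead of the other? Do electrons pass between the partners? What does each partner pay to bend?

Go to the saddle point, which has a single imaginary frequency of 465i cm-1. How long are the new bonds there? The optimised structure has 2.30 Å for C7-C4 and 2.31 Å for N5-C9 at the transition state. At the product end you find a C7-C4 distance of 1.57 Å at the product end of the path and an N5-C9 distance of 1.51 Å.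

Now a measure for progress: by bond order is meant the Wiberg bond order in the IAO basis, by charge the IAO charge, at B3LYP-D3(BJ)/def2-SVP. How far has each new bond come? The bond order of C7-C4 at the transition state, 0.33, and that of N5-C9, 0.29, are about the same. Put as progress, C7-C4 stands at 34% of its change in bond order at the transition state, and N5-C9 stands at 31% of its change in bond order. So which one has come further? C7-C4 and N5-C9 are about equally far along at the transition state. The bonds already in place show a C7-N2 bond order of 1.24 at the transition state, a C4-C9 bond order of 1.46 and an N2-N5 bond order of 2.21. Where between reactant and product does this point lie? This is an early transition state. And how many stages does the path take? Along the path the bonds change in one stage.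

Do electrons pass between the partners on the way there? The calculation assigns a net charge of 0.00 e on partner A at the transition state and a net charge of 0.00 e on partner B at the transition state.

Now to energy. What follows is electronic energy at ωB97M-V/def2-TZVP on geometries from B3LYP-D3(BJ)/def2-SVP in the gas phase, with each barrier counted from the separated molecules, wherever nothing else is named. How high is the barrier, then? The calculation gives a barrier of 18.6 kcal/mol in electronic energy above the separated molecules at ωB97M-V/def2-TZVP//B3LYP-D3(BJ)/def2-SVP in the gas phase.

What does bending each partner into shape cost? The electronic distortion energy of partner A at B3LYP-D3(BJ)/def2-SVP in the gas phase, 21.8 kcal/mol, is larger than that of partner B, 12.4 kcal/mol. Once bent, the partners meet with an electronic interaction energy of -20.0 kcal/mol between the two distorted partners at the transition state at B3LYP-D3(BJ)/def2-SVP in the gas phase.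

And where does the step end? You arrive at a reaction energy of -41.4 kcal/mol in electronic energy between the separate, relaxed molecules of the two sides at ωB97M-V/def2-TZVP//B3LYP-D3(BJ)/def2-SVP in the gas phase.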